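The bonds to make and the double bonds to give up all carry atom labels in `CC[N+:3](=[CH2:9])[O-:6].C[N:4]=[CH2:1]>>CC[N:3]1[CH2:9][N:4](C)[CH2:1][O:6]1`. As drawn, from left to right, this step is a 1,3-dipolar cycloaddition of a nitrone to an imine. Two bonds form: C9-N4 and O6-C1. C9-N3 drops to a single bond, and so does N4-C1. The nitrone `[CH2:9]=[N+:3]([O-:6])CC` has its nitrogen, N3, carrying an ethyl group and a formal positive charge, double-bonded to the methylene carbon C9 and single-bonded to O6, which carries the formal negative charge. In the imine `[CH2:1]=[N:4]C`, N4 carries a methyl group and is double-bonded to the methylene carbon C1. The product `CC[N:3]1[CH2:9][N:4](C)[CH2:1][O:6]1` is a five-membered ring with no formal charges, in which C9 stands between N3 and N4, and C1 between N4 and O6. The level is B3LYP-D3(BJ)/def2-SVP throughout, and the kind of energy is electronic; barriers are heights above the separated molecules; no structure was relaxed in a solvent model: each such model acts on the gas-phase geometries as they are. This step has a barrier of 5.7 kcal/mol in the gas phase and one of 8.4 kcal/mol in a conductor-like polarizable continuum model of acetonitrile, and the shift is +2.7 kcal/mol. Among the steps counted for the class, 63 in all, the same change of medium shifts the barrier by +3.7 kcal/mol in the median, and by +2.4 kcal/mol to +4.8 kcal/mol in eight of ten; this step belongs to those counted and lies within that span. Should a further step of the class come up, to get the barrier in the conductor-like model of acetonitrile, add 3.7 kcal/mol to the one in the gas phase; the margin that goes with the estimate is 1.3 kcal/mol, the span's greatest distance from the median; the margin is on the shift alone, not on how true the continuum model is. With this step's own numbers the rule reads 5.7 kcal/mol plus 3.7 kcal/mol, or 9.4 kcal/mol; computed in the conductor-like model of acetonitrile, the barrier is 8.4 kcal/mol; the gap, 1.0 kcal/mol, lies inside the margin; with nothing added the gap would be 2.7 kcal/mol.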